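`C[CH:8]=[N+:9]=[N-:1].C[C:6](C)=[N:5]CC#N`

The bonds to be made and broken, at C8, C6, N1 and N5, are read from this drawing: `C[CH:8]=[N+:9]=[N-:1].C[C:6](C)=[N:5]CC#N>>C[C@@H:8]1[N:9]=[N:1][N:5](CC#N)[C:6]1(C)C`. The step drawn here, read from left to right, is a 1,3-dipolar cycloaddition of a diazo compound to an imine. Two molecules stand on the left. The diazo compound is diazoethane, `C[CH:8]=[N+:9]=[N-:1]`. Its carbon end, C8, carries one methyl group and one hydrogen, and its nitrogen chain runs from C8 to N9 and on to the terminal N1. N9 bears the formal plus charge and N1 the formal minus charge. The imine is `C[C:6](C)=[N:5]CC#N`. Its carbon, C6, carries two methyl groups, and its nitrogen, N5, carries a cyanomethyl group. One molecule stands on the right, `C[C@@H:8]1[N:9]=[N:1][N:5](CC#N)[C:6]1(C)C`, with a five-membered ring of two carbons and three nitrogens in a row. C8-C6 is a new bond, joining the carbon of the diazo compound to the carbon of the imine. N1-N5 is the other new bond, joining the terminal nitrogen of the diazo compound to the imine nitrogen. C8-N9 drops to a single bond, and C6-N5 drops to a single bond. The drawing shows no bond broken outright. In the product, N9 and N1 are drawn with a double bond between them, and both formal charges are gone. C8 is now a stereocentre, drawn with one configuration. The two reaction energies told here are taken between the separate, relaxed molecules of the two sides, as the product side's energy less the reactant side's; throughout this class two molecules become one; the geometries, the harmonic frequencies and the energies all come from one level, B3LYP-D3(BJ)/def2-SVP in the gas phase. This step's reaction energy is -26.2 kcal/mol in electronic energy and -20.9 kcal/mol with zero-point energy: a correction of +5.3 kcal/mol. Joining two molecules into one turns part of their free motion into vibrations; each vibration holds zero-point energy even at absolute zero, and the product side carries more of that energy. Taking every class together, over 22,029 computed steps in which two molecules become one, none larger than 28 non-hydrogen atoms, +4.5 kcal/mol is the median correction, and from +3.4 kcal/mol to +5.6 kcal/mol lie four in five; so a step of no known class is estimated by its electronic reaction energy plus 4.5 kcal/mol, with 1.1 kcal/mol as the margin. That margin comes from the classes counted, most of them cycloadditions, and holds less often outside them. Among 68 counted steps of this class the median correction is +4.9 kcal/mol; +4.3 kcal/mol to +5.5 kcal/mol holds four in five; this step lies inside that range. On a further step of the class the estimate of the reaction energy with zero-point energy is its electronic reaction energy plus 4.9 kcal/mol, give or take 0.6 kcal/mol, as far as that range reaches from the median; neither margin says how accurate a reaction energy is at this level: each measures the spread of the correction. For this step the coarser estimate is -21.7 kcal/mol, the computed value -20.9 kcal/mol: 0.8 kcal/mol away, inside the coarser rule's margin of 1.1 kcal/mol. Worked with the class's median, -26.2 kcal/mol plus 4.9 kcal/mol comes to -21.3 kcal/mol, 0.4 kcal/mol from the computed -20.9 kcal/mol, inside the class's margin of 0.6 kcal/mol; here the class's rule comes nearer.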